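`C[C@H:6]1[C:8](Cc2ccccc2)=[CH:3][CH2:1][S:5]1(=O)=O`

C6-S5 and C1-S5 are the two bonds I have to break in `C[C@H:6]1[C:8](Cc2ccccc2)=[CH:3][CH2:1][S:5]1(=O)=O>>C/[CH:6]=[C:8](\Cc1ccccc1)[CH:3]=[CH2:1].O=[S:5]=O`. No pair of atoms that was unbonded has to become bonded. As drawn, from left to right, this step is a cheletropic loss of sulfur dioxide from a 3-sulfolene to a diene.

I read the drawn reactant next. Its ring has five members. S5 is bonded to C6 and to C1, and those two links close the ring. S5 also holds two oxygens, and it leaves with both of them. C6 carries a methyl group. C8 carries a benzyl group. Both groups stay on the diene.

Now I walk along the carbons. C6-C8 rises to a double bond. C8-C3 drops to a single bond. C3-C1 rises to a double bond. I commit to that bookkeeping before I touch any number.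

The drawing gives me connectivity and stops there. For energies I need the saddle point between the two sides. I take that saddle point and the minima on both sides as optimised at B3LYP-D3(BJ)/def2-SVP. Every other level is a single point on those structures. Three questions stay open. How high is this saddle point above the reactant? Which way does each level shift that height? How far does it shift?

What follows is electronic energy at B3LYP-D3(BJ)/def2-SVP in the gas phase wherever nothing else is named, with each barrier counted from the reactant at its lowest located minimum.

I take the shifts one level at a time, starting from the level of the geometry. In the calculation, going from B3LYP-D3(BJ)/def2-SVP to B3LYP/6-31G(d)//B3LYP-D3(BJ)/def2-SVP, in electronic energy in the gas phase, raises the barrier, counted from the reactant at its lowest located minimum, by 2.8 kcal/mol. Next, going from B3LYP-D3(BJ)/def2-SVP to B3LYP-D3(BJ)/def2-TZVP//B3LYP-D3(BJ)/def2-SVP, in electronic energy in the gas phase, raises the barrier, counted from the reactant at its lowest located minimum, by 4.6 kcal/mol. Last, going from B3LYP-D3(BJ)/def2-SVP to M06-2X/def2-TZVP//B3LYP-D3(BJ)/def2-SVP, in electronic energy in the gas phase, raises the barrier, counted from the reactant at its lowest located minimum, by 11.4 kcal/mol.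

Then I write down the barriers themselves, in the same order of levels. As computed, keeping the structures of the saddle point and of the minima on both sides as B3LYP-D3(BJ)/def2-SVP gave them, the barrier in electronic energy above the reactant at its lowest located minimum in the gas phase is 20.4 kcal/mol at B3LYP-D3(BJ)/def2-SVP, 23.2 kcal/mol at B3LYP/6-31G(d), 25.0 kcal/mol at B3LYP-D3(BJ)/def2-TZVP and 31.8 kcal/mol at M06-2X/def2-TZVP.

One question remains. What separates the two sides once the molecules stand apart and relaxed? The calculation gives a reaction energy of 11.1 kcal/mol in electronic energy between the separate, relaxed molecules of the two sides at B3LYP-D3(BJ)/def2-SVP in the gas phase. Next comes a reaction energy of 6.9 kcal/mol in electronic energy between the separate, relaxed molecules of the two sides at B3LYP/6-31G(d)//B3LYP-D3(BJ)/def2-SVP in the gas phase. Then I have a reaction energy of 15.0 kcal/mol in electronic energy between the separate, relaxed molecules of the two sides at B3LYP-D3(BJ)/def2-TZVP//B3LYP-D3(BJ)/def2-SVP in the gas phase. The last entry is a reaction energy of 19.3 kcal/mol in electronic energy between the separate, relaxed molecules of the two sides at M06-2X/def2-TZVP//B3LYP-D3(BJ)/def2-SVP in the gas phase.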